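In `N/[C:9](=[N:6]\C(=O)O)[CH:5]=O` the carbon C9 carries three neighbours: an amino group, the formyl carbon C5 and the imine nitrogen N6, to which it is drawn doubly bonded. N6 bears a carboxyl group as its only other substituent. In the product `[NH2+]=[C-:9][N:6](C(=O)O)[CH:5]=O` the formyl group sits on N6, and C9 keeps two neighbours, the nitrogen of a formal iminium group and N6, with a formal negative charge on C9 itself. Two bonds must change place: C9-C5 breaks and C5-N6 forms, and C5, C9 and N6 make up a ring of three atoms at the saddle point.

From the structures the forecaster expected a formyl carbon bridging the two atoms. It reasoned that an acyl unit should migrate more readily than an alkyl group, but that a nitrogen already holding a carboxyl group should be a poor nucleophile toward the incoming carbonyl carbon, so that the barrier should be large. It further expected a product-like saddle point, with the new bond already short, the old bond well stretched, and the forming bond further toward its final state than the breaking one.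

What does the geometry at B3LYP-D3(BJ)/def2-SVP in the gas phase show? The calculation gives C5-N6 at 1.62 Å and C9-C5 at 1.73 Å at the transition state. On the forming bond, the forecast of 1.62 Å for C5-N6 came out exactly right, which counts as a hit. On the breaking bond, the forecast of 2.02 Å for C9-C5 came out 0.29 Å too long. How far has each bond come? By bond order, C5-N6 has come 60% of the way from its reactant to its product Wiberg bond order, and C9-C5 has come 39% of the way from its reactant to its product Wiberg bond order. On which of the two has gone further, the blind forecast that C5-N6 would be further along than C9-C5 at the transition state holds: at the transition state C5-N6 is further along than C9-C5. As for the place of the saddle point, the transition state is central. What remains is the cost of the shift: this level gives a barrier of 50.7 kcal/mol in electronic energy above the minimum at the reactant end of the path, and the step ends at a reaction energy of 26.5 kcal/mol in electronic energy. On the height, the forecast of 60.0 kcal/mol for the barrier in electronic energy came out 9.3 kcal/mol too high.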